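`[O:8]1[CH2:5][O:1][C@@H:4]2[CH2:3][C@H:9]12`

A: Start with the ring of six reacting atoms at the saddle point: O1, C4, C3, C9, O8 and C5. The starting molecule is `[O:8]1[CH2:5][O:1][C@@H:4]2[CH2:3][C@H:9]12`, a cyclopropane sharing its C4-C9 edge with a ring that holds two oxygens and the methylene carbon C5.

B: Which bonds go?

A: Three bonds break: C3-C4 breaks, C9-O8 breaks, and C5-O1 breaks. The alternate ones take up what is released. C3-C9 rises to a double bond, O8-C5 rises to a double bond, and O1-C4 rises to a double bond.

B: That leaves two fragments.

A: Yes, `C=CC=O` and `C=O`. The edge shared by the two rings stays single in the larger fragment and links the new alkene to the new aldehyde group.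

B: Where do the structures come from?

A: The saddle point and the minima on both sides were optimised at B3LYP-D3(BJ)/def2-SVP in the gas phase. The other two levels are single points on those structures.

B: Then the open questions. How high is the barrier for undoing three bonds in the same step? And how does the number differ once these structures are evaluated at the other levels?

A: The convention comes before any energy: barriers are counted from the minimum at the reactant end of the path; unless something else is named they are given in electronic energy, in the gas phase, at B3LYP-D3(BJ)/def2-SVP.

B: Shifts before totals, please, one level after the other.

A: Taking the two single-point levels in turn, in electronic energy in the gas phase, the change from B3LYP-D3(BJ)/def2-SVP to M06-2X/def2-TZVP//B3LYP-D3(BJ)/def2-SVP raises the barrier, counted from the minimum at the reactant end of the path, by 8.2 kcal/mol.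

B: And the remaining level?

A: There, in electronic energy in the gas phase, the change from B3LYP-D3(BJ)/def2-SVP to ωB97M-V/def2-TZVP//B3LYP-D3(BJ)/def2-SVP raises the barrier, counted from the minimum at the reactant end of the path, by 4.7 kcal/mol.

B: Now the barriers themselves, in the same order of levels.

A: For this fragmentation, keeping the structures of the saddle point and of the minima on both sides as B3LYP-D3(BJ)/def2-SVP gave them, the barrier in electronic energy above the minimum at the reactant end of the path in the gas phase is 42.8 kcal/mol at B3LYP-D3(BJ)/def2-SVP, 51.0 kcal/mol at M06-2X/def2-TZVP and 47.5 kcal/mol at ωB97M-V/def2-TZVP.

B: What about the energy between the two end minima?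

A: At the geometry's own level the calculation finds a -4.3 kcal/mol reaction energy in electronic energy between the minima at the two ends of the path at B3LYP-D3(BJ)/def2-SVP in the gas phase.

B: And the single points?

A: The next level yields a 5.2 kcal/mol reaction energy in electronic energy between the minima at the two ends of the path at M06-2X/def2-TZVP//B3LYP-D3(BJ)/def2-SVP in the gas phase.

B: And the third?

A: It comes out as a 0.7 kcal/mol reaction energy in electronic energy between the minima at the two ends of the path at ωB97M-V/def2-TZVP//B3LYP-D3(BJ)/def2-SVP in the gas phase.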